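In `CCC[CH2:9][OH:4]` the carbon C9 carries the oxygen O4 of the hydroxyl group, a propyl chain and two hydrogens, one of them H9, and O4 carries H4. In `N#Cc1cccc([CH:1]=[O:2])c1` the carbon C1 is double-bonded to O2 and joined to a benzene ring, and a cyano group stands meta to it on that ring. The step as drawn is `CCC[CH2:9][OH:4].N#Cc1cccc([CH:1]=[O:2])c1>>CCC[CH:9]=[O:4].N#Cc1cccc([CH2:1][OH:2])c1`. As drawn, from left to right, this step is an uncatalysed transfer of two hydrogens from an alcohol to a carbonyl group. H9 passes from C9 to C1, and H4 passes from O4 to O2. The bond H9-C9 breaks and the bond O4-H4 breaks; the bond H9-C1 forms and the bond H4-O2 forms. C9-O4 rises to a double bond and C1-O2 drops to a single bond. The propyl chain, the ring and the cyano group stay as drawn on both sides.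

The saddle point and the minima on both sides were optimised at B3LYP-D3(BJ)/def2-SVP, and every other level in this account is a single point on those structures. How high is the barrier at the level of the optimisation? What does each single point give for this saddle point, and how far does each of those numbers lie from the first?

Here the level is B3LYP-D3(BJ)/def2-SVP in the gas phase, energies are told in electronic energy and a barrier is measured from the separated molecules, save where something else is named. For the optimised saddle point the calculation finds an 18.6 kcal/mol barrier in electronic energy above the separated molecules at B3LYP-D3(BJ)/def2-SVP in the gas phase. The first single point yields a 29.9 kcal/mol barrier in electronic energy above the separated molecules at B3LYP/6-31G(d)//B3LYP-D3(BJ)/def2-SVP in the gas phase. The second yields a 27.0 kcal/mol barrier in electronic energy above the separated molecules at B3LYP/def2-SVP//B3LYP-D3(BJ)/def2-SVP in the gas phase. The third brings a 21.5 kcal/mol barrier in electronic energy above the separated molecules at B3LYP-D3(BJ)/6-31G(d)//B3LYP-D3(BJ)/def2-SVP in the gas phase. The fourth comes with a 25.4 kcal/mol barrier in electronic energy above the separated molecules at M06-2X/6-311+G(d,p)//B3LYP-D3(BJ)/def2-SVP in the gas phase. The fifth comes with a 25.0 kcal/mol barrier in electronic energy above the separated molecules at ωB97X-D/6-311+G(d,p)//B3LYP-D3(BJ)/def2-SVP in the gas phase.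

What separates the two sides of the step? The optimised minima carry a reaction energy that comes to 1.6 kcal/mol in electronic energy between the separate, relaxed molecules of the two sides at B3LYP-D3(BJ)/def2-SVP in the gas phase. The first single point has a reaction energy that comes to 2.2 kcal/mol in electronic energy between the separate, relaxed molecules of the two sides at B3LYP/6-31G(d)//B3LYP-D3(BJ)/def2-SVP in the gas phase. The second has a reaction energy that comes to 1.7 kcal/mol in electronic energy between the separate, relaxed molecules of the two sides at B3LYP/def2-SVP//B3LYP-D3(BJ)/def2-SVP in the gas phase. The third has a reaction energy that comes to 2.1 kcal/mol in electronic energy between the separate, relaxed molecules of the two sides at B3LYP-D3(BJ)/6-31G(d)//B3LYP-D3(BJ)/def2-SVP in the gas phase. The fourth has a reaction energy that comes to 0.6 kcal/mol in electronic energy between the separate, relaxed molecules of the two sides at M06-2X/6-311+G(d,p)//B3LYP-D3(BJ)/def2-SVP in the gas phase. The fifth has a reaction energy that comes to 1.0 kcal/mol in electronic energy between the separate, relaxed molecules of the two sides at ωB97X-D/6-311+G(d,p)//B3LYP-D3(BJ)/def2-SVP in the gas phase.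

How far, then, does each barrier lie from that of the optimisation? For the first single point, with B3LYP-D3(BJ)/def2-SVP as the reference, B3LYP/6-31G(d)//B3LYP-D3(BJ)/def2-SVP gives a barrier, counted from the separated molecules, that is 11.3 kcal/mol higher, in electronic energy in the gas phase. The second single point shares its basis set with the level of the optimisation, and at B3LYP-D3(BJ)/def2-SVP, in electronic energy, the D3(BJ) dispersion term lowers the barrier, counted from the separated molecules, by 8.4 kcal/mol. For the third single point, with B3LYP-D3(BJ)/def2-SVP as the reference, B3LYP-D3(BJ)/6-31G(d)//B3LYP-D3(BJ)/def2-SVP gives a barrier, counted from the separated molecules, that is 2.9 kcal/mol higher, in electronic energy in the gas phase. For the fourth, with B3LYP-D3(BJ)/def2-SVP as the reference, M06-2X/6-311+G(d,p)//B3LYP-D3(BJ)/def2-SVP gives a barrier, counted from the separated molecules, that is 6.8 kcal/mol higher, in electronic energy in the gas phase. For the fifth, with B3LYP-D3(BJ)/def2-SVP as the reference, ωB97X-D/6-311+G(d,p)//B3LYP-D3(BJ)/def2-SVP gives a barrier, counted from the separated molecules, that is 6.4 kcal/mol higher, in electronic energy in the gas phase.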